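Start with what the forecaster could see, and what not. It could see the two drawn structures, `OC[C@H]1CN1` on one side and `OC[C@H]1[CH-][NH2+]1` on the other, and it was told which bonds change. It saw no energy, no length and no charge from any calculation. You are in the same position for the next few minutes, so look at the drawing with me: `OC[C@@H]1[NH:5][CH2:7]1>>OC[C@@H]1[NH2+:5][CH-:7]1`.

What is in the molecule? A ring of three atoms, one of them a nitrogen, and a hydroxymethyl group on the ring carbon that takes no part. The other ring carbon is C7, and it is bonded directly to the ring nitrogen N5. The hydrogen H7 sits on C7. In this step C7-H7 breaks and N5-H7 forms. The product is drawn with a formal negative charge on C7 and a formal positive charge on N5, and the ring stays closed on both sides.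

How did the forecaster get from there to a barrier? The forecaster reasoned that nothing in the gas phase would steady the separated charges. It thought that the hydroxymethyl group on the other ring carbon would do next to nothing for a carbanion next door. The product was therefore expected to lie high above the reactant. The forecaster argued further that a hydrogen hopping between two directly bonded atoms would have to pass through a tight three-centre arrangement with a sharply bent path and poor overlap. Such a shift should be costly in itself, and the forecaster reasoned that this cost would come on top of the climb to the product.

And the look of the transition state? The forecaster inferred that a step this costly should have its transition state near the product side. H7 was expected to be largely handed over by then. The bond to carbon should then be stretched beyond its usual length, while the bond to nitrogen should be somewhat longer than in an ammonium centre.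

Now for the calculation, beginning with geometry. Where does H7 start out? The optimised reactant has a C7-H7 distance of 1.09 Å at the reactant end of the path. At the saddle point you find a C7-H7 distance of 1.42 Å at the transition state. On this breaking bond, the forecast of 1.45 Å for C7-H7 was 0.03 Å too long, which counts as a hit. Then turn to the nitrogen side, where the same structure has an N5-H7 distance of 1.16 Å. The forecast of 1.25 Å for N5-H7 was 0.09 Å too long, which counts as a hit. For reference, the path ends with an N5-H7 distance of 1.02 Å at the product end of the path.

How far have the two bonds come at that point? A word on definitions is needed here: the bond orders are of Wiberg's kind, in the IAO basis and the charges are IAO charges, at B3LYP-D3(BJ)/def2-SVP. The computed saddle point carries a C7-H7 bond order of 0.34 at the transition state and an N5-H7 bond order of 0.56. Expressed as progress, the two forming and breaking bonds have made 64% of their change in bond order on average. As for the course of the path, along the path the bonds change in one stage. That brings you to the position of the saddle point along the way: the blind forecast that the transition state would be late holds: this is a late transition state.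

What about the charges on the atoms involved? C7 begins with a charge of -0.17 e on C7 at the reactant end of the path, and H7 with a charge of 0.15 e on H7. The saddle point has a charge of -0.35 e on C7 at the transition state and a charge of 0.27 e on H7.

What remains is the energy, and you need the convention for it: barriers are counted from the minimum at the reactant end of the path; unless something else is named they are given in electronic energy, in the gas phase, at ωB97M-V/def2-TZVP//B3LYP-D3(BJ)/def2-SVP. The far end of the path comes with a reaction energy in electronic energy between the minima at the two ends of the path at ωB97M-V/def2-TZVP//B3LYP-D3(BJ)/def2-SVP in the gas phase that comes to 45.8 kcal/mol. How high is the saddle point? Two other functionals can be heard beforehand. One of them yields a 71.9 kcal/mol barrier in electronic energy above the minimum at the reactant end of the path at B3LYP-D3(BJ)/def2-SVP in the gas phase. Another yields a 72.5 kcal/mol barrier in electronic energy above the minimum at the reactant end of the path at M06-2X/def2-TZVP//B3LYP-D3(BJ)/def2-SVP in the gas phase. The reference method of this discussion returns a 70.0 kcal/mol barrier in electronic energy above the minimum at the reactant end of the path at ωB97M-V/def2-TZVP//B3LYP-D3(BJ)/def2-SVP in the gas phase. Set against that value, the blind forecast of 72.0 kcal/mol for the barrier in electronic energy above the minimum at the reactant end of the path at ωB97M-V/def2-TZVP//B3LYP-D3(BJ)/def2-SVP in the gas phase was 2.0 kcal/mol too high, which counts as a hit.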